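Which bonds have to be made and broken between the labelled atoms in the step `C[C:5](=[CH2:9])[N-:8][N+:6]#[C:7]c1ccc(Cl)cc1>>C[C:5]1=[N:8][N:6]=[C:7](c2ccc(Cl)cc2)[CH2:9]1`?

The step drawn here, read from left to right, is a 1,5-electrocyclisation of an N-vinyl nitrile imine.

One bond is new on the product side, C7-C9, and no bond between the labelled atoms is gone. The reactant is an open chain of five labelled atoms. C9 is a methylene end, double-bonded to C5. C5 carries a methyl group and is singly bonded to N8, which bears the negative formal charge. N8 is joined to N6, which bears the positive formal charge and is triple-bonded to C7, the other end of the chain. C7 carries a para-chlorophenyl group. The product is a neutral five-membered ring with two adjacent nitrogen atoms. Inside it, C5-C9 drops to a single bond, N8-C5 rises to a double bond, and C7-N6 drops from a triple to a double bond. In the new ring, C9 is a methylene carbon standing between C5, which bears the methyl group, and C7, which bears the para-chlorophenyl group.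

The energies are electronic, in the gas phase; by reaction energy is meant the difference between the reactant and the product, each at its lowest located minimum; one set of geometries, optimised at B3LYP-D3(BJ)/def2-SVP, serves both levels.

This step's reaction energy reads -45.9 kcal/mol at M06-2X/def2-TZVP and -52.2 kcal/mol at ωB97M-V/def2-TZVP: the reaction energy shifts by -6.3 kcal/mol.

In this class, with 133 steps counted, the same change of level shifts the reaction energy by -5.8 kcal/mol in the median, by -6.5 kcal/mol to -5.1 kcal/mol in eight of ten; among those counted, this step lies inside that span.

As to a further step of the class, take 5.8 kcal/mol off the value at M06-2X/def2-TZVP, and the result estimates that step's reaction energy at ωB97M-V/def2-TZVP, give or take 0.7 kcal/mol (how far that span reaches from its median); the margin tells how well the one level can stand in for the other in this class, not how accurate either is.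

On this step: -45.9 kcal/mol less 5.8 kcal/mol gives -51.7 kcal/mol; the value computed at ωB97M-V/def2-TZVP is -52.2 kcal/mol, 0.5 kcal/mol away, inside the margin.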